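What happens to this ring in the step drawn, and how high is its barrier?

Take the step as drawn, `O=[N+]([O-])c1cccc(-c2ccc(-[c:8]3[o:3][c:9](=O)[s:2][n:6]3)cc2)c1>>O=[C:9]=[O:3].O=[N+]([O-])c1cccc(-c2ccc([C:8]#[N+:6][S-:2])cc2)c1`, and begin with what sits on the reacting atoms. The five-membered ring runs C8, O3, C9, S2, N6 and closes from N6 back to C8. C8 carries a phenylene ring, and that ring bears, at its para position, a phenyl ring with a nitro group meta to the link between them. C9 carries the exocyclic carbonyl oxygen and stands between O3 and S2. N6 stands between S2 and C8 and bears no substituent, so the ring holds a nitrogen-sulfur bond beside its two bonds to the carbonyl end.

Now read the right-hand side. One product is carbon dioxide. The other keeps the aryl group on C8, with C8 triple-bonded to N6, N6 bonded to S2, a positive formal charge on N6 and a negative one on S2. So C8, N6 and S2 remain joined as a chain, and C9 departs with O3 and its carbonyl oxygen. Two ring bonds have to go for that: C8-O3 breaks and S2-C9 breaks. C9-O3 rises to a double bond, which completes the carbon dioxide, and C8-N6 ends as the triple bond of the other product. The nitrogen-sulfur bond stays in place, and the nitro group and both aryl rings take no part in the bond changes as drawn. These four changes make up a single step, which leaves one thing to ask of the calculation: the height of its saddle point.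

Energies are electronic, at B3LYP-D3(BJ)/def2-SVP; the barrier is counted from the minimum at the reactant end of the path; each number in a solvent rests on single points at the gas-phase geometries and is set against the gas phase; 0.5 kcal/mol or less counts as about the same. The calculation finds a barrier of 34.2 kcal/mol in the gas phase. In acetonitrile the conductor-like model lowers the barrier by 1.3 kcal/mol and SMD lowers it by 1.8 kcal/mol. In toluene the conductor-like model lowers the barrier by 0.6 kcal/mol and SMD lowers it by 1.0 kcal/mol. Acetonitrile leaves the barrier 0.7 kcal/mol below where toluene leaves it, both in the conductor-like model. The charges are IAO charges. The labelled atoms are the ring atoms C8, O3, C9, S2 and N6 as drawn: C8-O3 and S2-C9 break, and C8-N6 and C9-O3 gain bond order. At the transition state the labelled atoms bear 0.20 e less charge, signs aside, than at the reactant end of the path. Of every 100 steps computed alike whose labelled atoms bear over 0.10 e less charge, signs aside, at the transition state, acetonitrile in the conductor-like model lowers the barrier in 31, leaves it about the same in 35 and raises it in 34: this step is one of the 31 with the lower barrier; in SMD acetonitrile lowers this step's barrier. With the geometries unchanged, a better level, ωB97M-V/def2-TZVP, gives this step a gas-phase barrier of 42.1 kcal/mol.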